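Notes to myself on one saddle point, kept for later use. The step as drawn: `O=[C:1]=[C:2](Cl)Cl.CO[C:3]#[C:5]C(F)(F)F>>CO[C:3]1=[C:5](C(F)(F)F)[C:2](Cl)(Cl)[C:1]1=O`. Bonds to make: C2-C5 and C1-C3, both new. Nothing on the drawing is severed outright, but C2-C1 drops to a single bond, and C3-C5, triple on the left, stands double on the right. C1 carries the oxygen and C2 carries the two chlorines. C3 carries the methoxy group and C5 the trifluoromethyl group. So C1-C3 ties the carbonyl carbon to the methoxy-bearing carbon, and C2-C5 ties the dichlorinated carbon to the carbon with the trifluoromethyl group. The product `COC1=C(C(F)(F)F)C(Cl)(Cl)C1=O` has a four-membered ring, with the oxygen outside it as a ketone. The step drawn here, read from left to right, is a [2+2] cycloaddition of a ketene with an alkyne to a cyclobutenone.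

What I want from this page is narrow. The saddle point and the minima on both sides were optimised at B3LYP-D3(BJ)/def2-SVP in the gas phase, and every other level below is a single point on those geometries. How high is the barrier at the level of the geometry? What value does each other level give for this saddle point, and how far does that value stand from the reference? What reaction energy goes with each?

For all of this, unless the sentence names something else, read every energy as electronic energy at B3LYP-D3(BJ)/def2-SVP in the gas phase and every barrier as measured from the separated molecules. I begin with the level that found the geometry. The saddle point comes with a barrier of 16.1 kcal/mol at B3LYP-D3(BJ)/def2-SVP in the gas phase, in electronic energy, above the separated molecules. The step as a whole comes with a reaction energy of -67.6 kcal/mol at B3LYP-D3(BJ)/def2-SVP in the gas phase, in electronic energy, between the separate, relaxed molecules of the two sides.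

Now the other levels, one functional name after another, and one basis set after another within a name. Next on the page is B3LYP/def2-SVP, which keeps the basis set of the reference. This single point gives a barrier of 23.1 kcal/mol at B3LYP/def2-SVP//B3LYP-D3(BJ)/def2-SVP in the gas phase, in electronic energy, above the separated molecules. Beside it stands a reaction energy of -60.0 kcal/mol at B3LYP/def2-SVP//B3LYP-D3(BJ)/def2-SVP in the gas phase, in electronic energy, between the separate, relaxed molecules of the two sides. With B3LYP-D3(BJ)/def2-SVP as the reference, B3LYP/def2-SVP//B3LYP-D3(BJ)/def2-SVP gives a barrier, counted from the separated molecules, that is 7.0 kcal/mol higher, in electronic energy in the gas phase.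

The next two levels share one functional name and have two basis sets, and I take M06-2X/6-31G(d) to start. Here the saddle point carries a barrier of 20.5 kcal/mol at M06-2X/6-31G(d)//B3LYP-D3(BJ)/def2-SVP in the gas phase, in electronic energy, above the separated molecules. The step comes with a reaction energy of -69.3 kcal/mol at M06-2X/6-31G(d)//B3LYP-D3(BJ)/def2-SVP in the gas phase, in electronic energy, between the separate, relaxed molecules of the two sides. With B3LYP-D3(BJ)/def2-SVP as the reference, M06-2X/6-31G(d)//B3LYP-D3(BJ)/def2-SVP gives a barrier, counted from the separated molecules, that is 4.4 kcal/mol higher, in electronic energy in the gas phase.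

Then the second basis set, M06-2X/6-311+G(d,p), on the same geometries. The saddle point now carries a barrier of 22.6 kcal/mol at M06-2X/6-311+G(d,p)//B3LYP-D3(BJ)/def2-SVP in the gas phase, in electronic energy, above the separated molecules. The step comes with a reaction energy of -64.6 kcal/mol at M06-2X/6-311+G(d,p)//B3LYP-D3(BJ)/def2-SVP in the gas phase, in electronic energy, between the separate, relaxed molecules of the two sides. With B3LYP-D3(BJ)/def2-SVP as the reference, M06-2X/6-311+G(d,p)//B3LYP-D3(BJ)/def2-SVP gives a barrier, counted from the separated molecules, that is 6.5 kcal/mol higher, in electronic energy in the gas phase.

The final entry has a functional name and a basis set of its own, PBE0-D3(BJ)/def2-TZVP. For the saddle point this single point gives a barrier of 16.6 kcal/mol at PBE0-D3(BJ)/def2-TZVP//B3LYP-D3(BJ)/def2-SVP in the gas phase, in electronic energy, above the separated molecules. The step comes with a reaction energy of -68.7 kcal/mol at PBE0-D3(BJ)/def2-TZVP//B3LYP-D3(BJ)/def2-SVP in the gas phase, in electronic energy, between the separate, relaxed molecules of the two sides. With B3LYP-D3(BJ)/def2-SVP as the reference, PBE0-D3(BJ)/def2-TZVP//B3LYP-D3(BJ)/def2-SVP moves the barrier, counted from the separated molecules, by no more than 0.5 kcal/mol, in electronic energy in the gas phase: the two values count as about the same.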